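At the saddle point of this ring closure, which of the two new bonds is the shorter? The step as drawn is `Fc1c(F)c(F)c([N:2]=[N+:9]=[N-:6])c(F)c1F.CO/[CH:3]=[CH:5]/C>>CO[C@@H:3]1[N:2](c2c(F)c(F)c(F)c(F)c2F)[N:9]=[N:6][C@H:5]1C`. The step drawn here, read from left to right, is a 1,3-dipolar cycloaddition of an azide to an alkene. Partner A is `[N-:6]=[N+:9]=[N:2]c1c(F)c(F)c(F)c(F)c1F`, which bears N2, N6 and N9, and partner B is `C/[CH:5]=[CH:3]/OC`, which bears C3 and C5. N2 carries the pentafluorophenyl ring, N6 is the terminal nitrogen of the chain, and N9 stands between them. On the other partner, C3 carries the methoxy group and C5 carries the methyl group. Two bonds must form, N2-C3 and N6-C5, and a five-membered ring closes through N2, N9, N6, C5 and C3. C3-C5 drops to a single bond, and N2-N9 drops to a single bond as well.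

The opening question needs the optimised structure, and there N6-C5 at the transition state, 2.05 Å, is shorter than N2-C3, 2.31 Å. The closed ring offers a yardstick, with N2-C3 measuring 1.47 Å at the product end of the path and N6-C5 measuring 1.48 Å. The next yardstick is bonding itself: the bond orders are of Wiberg's kind, in the IAO basis and the charges are IAO charges, at B3LYP-D3(BJ)/def2-SVP.

Do the bonds change in one stage, or does an intermediate come between them? Along the path the bonds change in one stage. Which of the two moves sooner? Along the path N6-C5 changes before N2-C3. How far has each come by the saddle point? The calculation finds an N2-C3 bond order of 0.21 at the transition state and an N6-C5 bond order of 0.41. In terms of progress, N2-C3 has covered 23% of the way to its product bond order, and N6-C5 has covered 42% of the way to its product bond order. Where, then, does this point lie between the two ends of the path? On average the two forming bonds stand at 33% of their change in bond order, and the saddle point is early.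

Which partner gives electrons on the way there? Partner B has given up 0.26 e of charge at the transition state, and partner A has taken up 0.26 e of charge at the transition state.

Energies come next, and here the level is ωB97M-V/def2-TZVP//B3LYP-D3(BJ)/def2-SVP in the gas phase, energies are told in electronic energy with zero-point energy and a barrier is measured from the complex of the two partners, save where something else is named. What does it cost to bend each partner into its shape at the saddle point? In the calculation, the electronic distortion energy of partner A at B3LYP-D3(BJ)/def2-SVP in the gas phase, 24.7 kcal/mol, is larger than that of partner B, 7.6 kcal/mol. What is the attraction between the bent partners? The computed answer is an electronic interaction energy of -22.9 kcal/mol between the two distorted partners at the transition state at B3LYP-D3(BJ)/def2-SVP in the gas phase.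

How high is the step itself? The climb comes out as a 23.3 kcal/mol barrier above the complex of the two partners, in electronic energy with zero-point energy at ωB97M-V/def2-TZVP//B3LYP-D3(BJ)/def2-SVP in the gas phase. And where does the step end? The path closes with a -24.0 kcal/mol reaction energy between the minima at the two ends of the path, in electronic energy with zero-point energy at ωB97M-V/def2-TZVP//B3LYP-D3(BJ)/def2-SVP in the gas phase.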